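I can see in `CN[C:6](=O)[O:1][CH2:2][C:3](N)=O>>[O:1]=[CH2:2].CN[C:6](=O)[C:3](N)=O` that C6-C3 has to be made and that C2-C3 and C6-O1 have to be broken: what kind of step is this, and what is its barrier?

A class here gathers steps in which the same bonds change; in this step a carbon-carbon bond forms, a carbon-carbon bond breaks, a carbon-oxygen bond breaks and a carbon-oxygen single bond becomes a double bond; its fellow members are steps that start from one molecule, from two public data sets, recomputed here. In the steps of one class the same bonds change and the same ones share an atom; the members have at most 10 non-hydrogen atoms.

Start with the one molecule on the left, a carbamate. C6 is its carbonyl carbon: it carries a doubly bonded oxygen, a methylamino group and O1. O1 links C6 to C2, a methylene carbon with two hydrogens. C2 in turn is bonded to C3, the carbonyl carbon of a primary amide, which carries a doubly bonded oxygen and an amino group. The reacting atoms run as an open chain, C6, O1, C2, C3, with C6 and C3 at its two ends. Between these atoms C6-O1 and C2-C3 break, and C6-C3 forms, while C2-O1 rises to a double bond. At the saddle point C6, O1, C2 and C3 form a ring of four atoms. The products are formaldehyde, where C2 bears O1 and two hydrogens, and an oxamide with a methyl group on one nitrogen, where C6 and C3 are bonded to each other, each bearing one oxygen and one nitrogen.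

The two barriers are taken from the minimum at the reactant end of the path; one level serves throughout, B3LYP-D3(BJ)/def2-SVP in the gas phase, for geometries and harmonic frequencies too; in this class one molecule passes through the saddle point. No vibration is ever at rest; what all of them keep at absolute zero is the zero-point energy, and its change enters the barrier. This step's barrier: 97.8 kcal/mol in electronic energy, 93.8 kcal/mol with zero-point energy; the correction is -4.0 kcal/mol. The class is counted over 101 steps: their median correction is -3.2 kcal/mol, and four in five of them fall between -4.4 kcal/mol and -2.2 kcal/mol; the step told here lies inside that range. A margin of 1.2 kcal/mol around the electronic barrier less 3.2 kcal/mol took in at least four in five of these steps: keep it for a further step. Here: 97.8 kcal/mol less 3.2 kcal/mol leaves 94.6 kcal/mol, against 93.8 kcal/mol computed: 0.8 kcal/mol apart, inside the margin.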